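`Cc1[nH]cc([NH2:1])[cH:9]1`

A: Two bonds change. C9-H9 breaks and N1-H9 forms. The hydrogen leaves the ring carbon C9 and ends on the amino nitrogen N1, which hangs on the neighbouring ring carbon.

B: Show me both ends as drawn.

A: The start is `Cc1[nH]cc([NH2:1])[cH:9]1`, a five-membered ring with a methyl group, a ring nitrogen that carries its own hydrogen, and the amino group. The end is `CC1=[C:9]=C([NH3+:1])[CH-]N1`. There N1 bears a formal positive charge and three hydrogens, a ring carbon next to the ring nitrogen bears a formal negative charge, and C9 has no hydrogen and is drawn with two double bonds.

B: So H9 is the only atom that changes partners. Where do the geometries come from, and how are the energies counted?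

A: For everything we quote, the level is B3LYP-D3(BJ)/def2-SVP in the gas phase and the energies are given in electronic energy, unless something else is named; a barrier is counted from the minimum at the reactant end of the path. The saddle point and the minima on both sides were optimised there; the remaining levels are single points on those structures.

B: Then my questions are these. What does the dispersion term do to the barrier? What does each of the two triple-zeta levels do to it? How high is the barrier at each level?

A: The dispersion term comes up at once: at B3LYP-D3(BJ)/def2-SVP, in electronic energy, the D3(BJ) dispersion term moves the barrier, counted from the minimum at the reactant end of the path, by 0.0 kcal/mol, which counts as about the same.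

B: Now the next level.

A: In the calculation, going from B3LYP-D3(BJ)/def2-SVP to M06-2X/def2-TZVP//B3LYP-D3(BJ)/def2-SVP, in electronic energy in the gas phase, moves the barrier, counted from the minimum at the reactant end of the path, by 0.1 kcal/mol, which counts as about the same.

B: And the remaining one?

A: For that one, going from B3LYP-D3(BJ)/def2-SVP to ωB97M-V/def2-TZVP//B3LYP-D3(BJ)/def2-SVP, in electronic energy in the gas phase, moves the barrier, counted from the minimum at the reactant end of the path, by 0.8 kcal/mol, which counts as about the same.

B: Now the barriers themselves, in the same sequence.

A: With the saddle point and the minima on both sides kept as optimised at B3LYP-D3(BJ)/def2-SVP, the barrier in electronic energy above the minimum at the reactant end of the path in the gas phase comes to 82.5 kcal/mol at B3LYP-D3(BJ)/def2-SVP, 82.5 kcal/mol at B3LYP/def2-SVP, 82.5 kcal/mol at M06-2X/def2-TZVP and 81.7 kcal/mol at ωB97M-V/def2-TZVP.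

B: And the energy between the two ends of the path, again starting with the geometry's own level?

A: The optimised minima yield a reaction energy of 78.9 kcal/mol in electronic energy between the minima at the two ends of the path at B3LYP-D3(BJ)/def2-SVP in the gas phase. Leaving the dispersion term out, the single points return a reaction energy of 78.8 kcal/mol in electronic energy between the minima at the two ends of the path at B3LYP/def2-SVP//B3LYP-D3(BJ)/def2-SVP in the gas phase. Next comes a reaction energy of 76.3 kcal/mol in electronic energy between the minima at the two ends of the path at M06-2X/def2-TZVP//B3LYP-D3(BJ)/def2-SVP in the gas phase. The list closes with a reaction energy of 75.8 kcal/mol in electronic energy between the minima at the two ends of the path at ωB97M-V/def2-TZVP//B3LYP-D3(BJ)/def2-SVP in the gas phase.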